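Which bonds have to be made and which broken to get from one side to the other of `Fc1ccccc1/[N:1]=[CH:6]/[O:4][c:8]1ccccc1>>Fc1ccccc1[N:1]([CH:6]=[O:4])[c:8]1ccccc1`?

The step drawn here, read from left to right, is a Chapman rearrangement.

Which bonds appear and vanish? C8-N1 forms and C8-O4 breaks. One bond forms and one breaks, and both end on the same carbon. C8 is the ring carbon of the phenyl group, so the phenyl group leaves O4 and arrives on N1, and its ring is drawn the same on both sides of the arrow.

What becomes of the two bonds between O4 and N1? Only C6 stands there. O4-C6 rises to a double bond. C6-N1 drops to a single bond. These two bonds stay in place as connections and change in order alone, so the double bond of the left-hand side moves from one side of C6 to the other. Four atoms carry all the changes: C8, N1, O4 and C6.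

What is the molecule on the left? It is an aryl formimidate. N1 has two partners, the carbon of a fluorinated benzene ring and C6, to which it is double-bonded. C6 carries one hydrogen and O4. O4 has two single bonds, to C6 and to C8.

What is the molecule on the right? It is a formamide with two aryl groups on its nitrogen. N1 now has three partners: the carbon of the fluorinated ring, C8 of the phenyl group, and C6. C6 still carries its hydrogen and is double-bonded to O4, which has become a carbonyl oxygen. Neither side carries a formal charge.

Which groups sit at the reacting atoms? C8 bears no substituent of its own, and the phenyl ring around it carries hydrogens alone. C6 bears a hydrogen as its single group beyond N1 and O4. The one substituent in the molecule lies on the other ring: the fluorine stands on the ring carbon next to the one attached to N1, and its own bond stays as drawn on both sides.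

A bond's progress is the share made of its change in Wiberg bond order from end to end of the path; the energies, electronic, in the gas phase, at B3LYP-D3(BJ)/def2-SVP, count from the minimum at the reactant end of the path. The barrier comes to 43.1 kcal/mol, the reaction energy to -17.1 kcal/mol. The saddle point in numbers: C8-N1 1.91 Å (bond order 0.47) and C8-O4 1.80 Å (bond order 0.51). At the saddle point the two forming and breaking bonds have come 47% of their way on the mean; its class, 111 steps computed alike, has a median of 46%, with eight of ten from 45% to 47%: this step lies at the upper edge of that span, within a point of its end. Of these steps the half with a reaction energy of -18.7 kcal/mol or under has its saddle points at a median of 46%, the other half at 46%: within a point of each other: in this class the two halves do not part; this step is of the less downhill half. Over 116 classes computed alike the classes' saddle points lie at a median of 27% in the most downhill third of the classes, by their median reaction energies (-107.7 kcal/mol to -31.9 kcal/mol), of 40% in the middle third and of 51% in the third at the uphill end (-6.0 kcal/mol to +37.8 kcal/mol); this step's class, at -18.7 kcal/mol, stands in the middle third; for related steps textbooks know this direction, the more downhill the earlier the saddle point, as the Hammond postulate. A next step of this step's class has one point to allow for around the class's median: eight of ten or more of its steps keep within that.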